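On the alkene of `[N-:1]=[N+:9]=[O:6].COC(OC)/[CH:5]=[CH:7]/C>>COC(OC)[C@@H:5]1[N:1]=[N:9][O:6][C@H:7]1C`, C5 carries a dimethoxymethyl group and C7 a methyl group, while nitrous oxide brings N1 at one end and O6 at the other, with N9 between them. Each alkene carbon also keeps one hydrogen, and the drawing sets the two substituents trans across the double bond. The step drawn here, read from left to right, is a 1,3-dipolar cycloaddition of nitrous oxide to an alkene. Two bonds form, N1-C5 and O6-C7. N1 goes to the carbon bearing the dimethoxymethyl group, and O6 goes to the carbon bearing the methyl group. The product has a ring of five atoms: C5, N1, N9, O6 and C7. C7-C5 drops to a single bond, and O6-N9 drops to a single bond.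

The forecaster reasoned that nitrous oxide was a reluctant dipole. It reasoned that its frontier orbitals lay apart from those of a simple alkene. Bending the molecule for ring closure should cost a great deal of distortion energy. The forecaster judged that neither substituent gave strong activation. The barrier should therefore sit a little above that of a bare alkene. The forecaster argued that trading two pi bonds for two sigma bonds should release energy. The weak nitrogen-oxygen bond and the dipole's lost stabilisation should take back part of that gain. The step should therefore be only moderately exothermic.

With the structures read, the question turns to how high the saddle point stands. Unless the sentence names something else, read every energy as electronic energy at ωB97M-V/def2-TZVP on geometries from B3LYP-D3(BJ)/def2-SVP in the gas phase and every barrier as measured from the separated molecules. The calculation finds a 27.3 kcal/mol barrier at ωB97M-V/def2-TZVP//B3LYP-D3(BJ)/def2-SVP in the gas phase, in electronic energy, above the separated molecules. As to the height of that climb, the blind forecast of 30.0 kcal/mol for the barrier in electronic energy above the separated molecules at ωB97M-V/def2-TZVP//B3LYP-D3(BJ)/def2-SVP in the gas phase came out 2.7 kcal/mol too high.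

The complex at the reactant end of the path offers a second starting point, and from there the calculation has a 31.2 kcal/mol barrier at ωB97M-V/def2-TZVP//B3LYP-D3(BJ)/def2-SVP in the gas phase, in electronic energy, above the complex of the two partners. Counted from the complex of the two partners the barrier in electronic energy at B3LYP-D3(BJ)/def2-SVP in the gas phase is 5.4 kcal/mol higher than counted from the separated molecules. One caution: in a basis of this size each partner borrows the other's basis functions once the two are close, which lowers the complex and the transition state by a few kcal/mol against the separated molecules (basis-set superposition).

The next question concerns the method, with the geometries held fixed. On the geometries optimised at B3LYP-D3(BJ)/def2-SVP, the saddle point's and those of the minima on both sides, the barrier in electronic energy above the separated molecules in the gas phase comes to 22.0 kcal/mol at B3LYP-D3(BJ)/def2-SVP, 19.9 kcal/mol at B3LYP-D3(BJ)/6-31G(d), 22.6 kcal/mol at PBE0-D3(BJ)/def2-SVP, 26.8 kcal/mol at ωB97X-D/6-311+G(d,p) and 27.3 kcal/mol at ωB97M-V/def2-TZVP. Taken one by one against the geometry's own level, in electronic energy in the gas phase, the change from B3LYP-D3(BJ)/def2-SVP to B3LYP-D3(BJ)/6-31G(d)//B3LYP-D3(BJ)/def2-SVP lowers the barrier, counted from the separated molecules, by 2.1 kcal/mol. Next, in electronic energy in the gas phase, the change from B3LYP-D3(BJ)/def2-SVP to PBE0-D3(BJ)/def2-SVP//B3LYP-D3(BJ)/def2-SVP moves the barrier, counted from the separated molecules, by 0.6 kcal/mol: the two values count as about the same. Last, in electronic energy in the gas phase, the change from B3LYP-D3(BJ)/def2-SVP to ωB97X-D/6-311+G(d,p)//B3LYP-D3(BJ)/def2-SVP raises the barrier, counted from the separated molecules, by 4.8 kcal/mol.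

Solvent shifts close this survey, with two continuum models for each of two solvents. At B3LYP-D3(BJ)/def2-SVP, in electronic energy, a conductor-like polarizable continuum model of acetonitrile in place of the gas phase moves the barrier, counted from the separated molecules, by 0.2 kcal/mol: the two values count as about the same; at B3LYP-D3(BJ)/def2-SVP, in electronic energy, the SMD (solvation model based on density) continuum model of acetonitrile in place of the gas phase lowers the barrier, counted from the separated molecules, by 1.2 kcal/mol. At B3LYP-D3(BJ)/def2-SVP, in electronic energy, a conductor-like polarizable continuum model of toluene in place of the gas phase moves the barrier, counted from the separated molecules, by 0.2 kcal/mol: the two values count as about the same; at B3LYP-D3(BJ)/def2-SVP, in electronic energy, the SMD (solvation model based on density) continuum model of toluene in place of the gas phase moves the barrier, counted from the separated molecules, by 0.5 kcal/mol: the two values count as about the same.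

The path ends with a reaction energy of -9.3 kcal/mol at ωB97M-V/def2-TZVP//B3LYP-D3(BJ)/def2-SVP in the gas phase, in electronic energy, between the minima at the two ends of the path. The geometry's own level gives a reaction energy of -3.3 kcal/mol at B3LYP-D3(BJ)/def2-SVP in the gas phase, in electronic energy, between the minima at the two ends of the path. The two sides stand at a reaction energy of -14.4 kcal/mol at ωB97M-V/def2-TZVP//B3LYP-D3(BJ)/def2-SVP in the gas phase, in electronic energy, between the separate, relaxed molecules of the two sides. The blind forecast of -12.0 kcal/mol for the reaction energy in electronic energy between the separate, relaxed molecules of the two sides at ωB97M-V/def2-TZVP//B3LYP-D3(BJ)/def2-SVP in the gas phase came out 2.4 kcal/mol too high.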